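Begin with what is drawn, and with nothing else. In `O=C(c1ccc([C:9]#[N+:8][S-:2])cc1)C(F)(F)F` the carbon C9 carries an aryl ring, and that ring bears a trifluoroacetyl group para to C9. C9 is triple-bonded to N8, which has a formal positive charge, and N8 is joined to S2, which has a formal negative charge. The other molecule, `Cl[C:4]#[CH:6]`, is an alkyne whose two ends differ: C4 bears the chlorine and C6 bears a hydrogen. C9 and S2 are the two ends of a three-atom chain, and C4 and C6 are the two ends of a triple bond. What has to be known first is which end can meet which.

Two pairings are possible. In the substituted carbon at carbon path, C9-C4 and S2-C6 form, and the product is `O=C(c1ccc(-[c:9]2[n:8][s:2][cH:6][c:4]2Cl)cc1)C(F)(F)F`, with the chlorine-bearing carbon bonded to C9. In the substituted carbon at sulfur path, C9-C6 and S2-C4 form, and the product is `O=C(c1ccc(-[c:9]2[n:8][s:2][c:4](Cl)[cH:6]2)cc1)C(F)(F)F`, with the chlorine-bearing carbon bonded to S2. The same atoms end up in the ring in both products, and only their order differs.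

Can the structures alone tell the two paths apart? The forecaster reasoned that the trifluoroacetyl group on the aryl ring would leave C9 somewhat electrophilic, and that S2 would remain the softer and more nucleophilic end. The forecaster argued that chlorine on the alkyne would withdraw inductively and donate through its lone pairs. It reasoned that C6 would then be the more nucleophilic carbon and that C4 would be the better acceptor site. Pairing C9 with C6 and S2 with C4 should therefore match each electrophilic site with a nucleophilic one. It also thought that a chlorine beside S2 should cost little, since the bond to sulfur should be long and form late. The forecaster expected that the substituted carbon at sulfur path would have the lower barrier.

Unless something else is named, an energy here is an electronic energy at ωB97M-V/def2-TZVP on geometries from B3LYP-D3(BJ)/def2-SVP in the gas phase, and a barrier is counted from the separated molecules. The blind forecast that the substituted carbon at sulfur path would have the lower barrier does not hold: the barrier in electronic energy above the separated molecules at ωB97M-V/def2-TZVP//B3LYP-D3(BJ)/def2-SVP in the gas phase on the substituted carbon at sulfur path, 12.1 kcal/mol, and that on the substituted carbon at carbon path, 11.9 kcal/mol, are about the same.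

A sceptic wants to see the structures behind those two figures. What do the saddle points look like, and how close have the reacting ends come? The calculation finds 2.38 Å for C9-C4 and 2.67 Å for S2-C6 at the transition state of the substituted carbon at carbon path. The rival saddle point has 2.31 Å for C9-C6 and 2.79 Å for S2-C4 at the transition state of the substituted carbon at sulfur path.

The next thing to know is how far apart the two barriers stand. The barrier in electronic energy above the separated molecules at ωB97M-V/def2-TZVP//B3LYP-D3(BJ)/def2-SVP in the gas phase of the substituted carbon at carbon path and that of the substituted carbon at sulfur path lie 0.2 kcal/mol apart, which counts as about the same. How much weight can a gap of that size carry? The substituted carbon at carbon path and the substituted carbon at sulfur path lie too close to name a winner.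

That leaves the question of what the two saddle points share and where they part. How far along the way to the products does each one stand? The charges are IAO charges and the bond orders are of Wiberg's kind, in the IAO basis, at B3LYP-D3(BJ)/def2-SVP. The transition state is early in both paths. Does one of the two new bonds run ahead of its partner in either structure? At the transition state of the substituted carbon at carbon path, S2-C6 and C9-C4 are about equally far along, and at the transition state of the substituted carbon at sulfur path, C9-C6 and S2-C4 are about equally far along.

What about the two carbons of the alkyne, C4 with its chlorine and C6 with its hydrogen? Each path gives them a different partner, and their charges can be read side by side. One path has C4 with a charge of -0.15 e at the transition state of the substituted carbon at carbon path beside C6 with a charge of -0.21 e. The other has C4 with a charge of -0.10 e at the transition state of the substituted carbon at sulfur path beside C6 with a charge of -0.27 e.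

And the two ends of the three-atom chain? The two paths are about the same in the charge on C9 and the charge on S2, all at the transition state.

Two checks remain. Do the two products differ in how much energy the reaction releases? The reaction energy in electronic energy between the separate, relaxed molecules of the two sides at ωB97M-V/def2-TZVP//B3LYP-D3(BJ)/def2-SVP in the gas phase on the substituted carbon at sulfur path, -92.6 kcal/mol, and that on the substituted carbon at carbon path, -92.5 kcal/mol, are about the same. Does the method behind the geometries tell the two paths apart? The barrier in electronic energy above the separated molecules at B3LYP-D3(BJ)/def2-SVP in the gas phase on the substituted carbon at sulfur path, 8.5 kcal/mol, and that on the substituted carbon at carbon path, 8.6 kcal/mol, are about the same.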